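`c1cn2c(c(-c3ccc(OC)cc3)nc2n[n:2]1)-c1ccc([N+]([O-])=O)cc1.c1cc([CH2:3][Br:5])ccc1F`

Two bonds change in this step, N2-C3 and C3-Br5, in the reaction as drawn: `c1cn2c(c(-c3ccc(OC)cc3)nc2n[n:2]1)-c1ccc([N+]([O-])=O)cc1.c1cc([CH2:3][Br:5])ccc1F>>O(c1ccc(-c2nc3n[n+:2]([CH2:3]c4ccc(F)cc4)ccn3c2-c2ccc(cc2)[N+]([O-])=O)cc1)C.[Br-:5]`. N2-C3 forms and C3-Br5 breaks.

N2 is a ring nitrogen of the substrate and bears no substituent there. C3 is the methylene carbon of the fluorobenzyl bromide, bonded to Br5. In the product N2 carries a formal positive charge and Br5 stands as bromide.

What happens here is a substitution of halide by the ring nitrogen of a pyridine-type ring.

How high is the barrier of this step? Does its one saddle point carry one number, or several?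

A number needs its convention: gas-phase electronic energy is meant, counted from the isolated molecules, except where stated. The neural network potential OrbMol v2 produced the geometries and energies. For this step the calculation arrives at a barrier that comes to 25.7 kcal/mol above the isolated molecules, in electronic energy. The path began from a single starting conformer.

What becomes of that figure when free energy replaces bare electronic energy? The free energy here treats its low modes after Grimme. In that treatment the entropy of each vibration lies between that of a harmonic oscillator and that of a free rotor, closer to the rotor the softer the vibration, while zero-point energy and enthalpy stay harmonic. Here the barrier counted from the isolated molecules climbs by 14.4 kcal/mol when free energy (298 K, 1 atm, low modes after Grimme) is used instead of electronic energy. The step then faces a barrier that comes to 40.1 kcal/mol above the separate molecules, in free energy.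

From where is the barrier counted? Two partners offer two zeros, and the choice between them is a second question, apart from the kind of energy. The saddle point also carries a barrier that comes to 31.4 kcal/mol above the two partners' complex, in electronic energy. Put as a gap, the electronic barrier is 5.7 kcal/mol higher from the two partners' complex than from the separate molecules. In the other kind of energy the calculation gives a barrier that comes to 32.7 kcal/mol above the two partners' complex, in free energy. The potential aims to copy ωB97M-V in def2-TZVPD.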